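A: How high is the barrier of this step, and how far does the number differ from one level of theory to the next?

B: Start with the bonds to be made and broken in the step as drawn, `C[CH2:9][OH:6].COCC[C:8](C)=[O:4]>>C[CH:9]=[O:6].COCC[C@H:8](C)[OH:4]`: H9-C8 and H6-O4 form, and H9-C9 and O6-H6 break. Read the labels patiently. H9 moves from C9 to C8, and H6 moves from O6 to O4. C9-O6 rises to a double bond, and C8-O4 drops to a single bond. C8 carries a methyl group and a two-carbon chain that ends in a methoxy group, and C9 carries a methyl group.

As drawn, from left to right, this step is an uncatalysed transfer of two hydrogens from an alcohol to a carbonyl group.

Now to your question. One set of structures serves throughout: the saddle point and the minima on both sides were optimised at B3LYP-D3(BJ)/def2-SVP, and each other level is a single point on those structures. What does it cost to reach the saddle point from the two separated molecules? How do the two sides of the step compare in energy? And what do the other levels give for those structures? Let us take the levels one at a time, beginning with the level of the optimisation.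

Unless something else is named, an energy here is an electronic energy at B3LYP-D3(BJ)/def2-SVP in the gas phase and a barrier is counted from the separated molecules. For the climb to the saddle point, the calculation finds a barrier of 18.8 kcal/mol above the separated molecules, in electronic energy at B3LYP-D3(BJ)/def2-SVP in the gas phase. The step as a whole carries a reaction energy of -0.1 kcal/mol between the separate, relaxed molecules of the two sides, in electronic energy at B3LYP-D3(BJ)/def2-SVP in the gas phase.

Next comes a single point on those structures. Here the saddle point comes with a barrier of 28.7 kcal/mol above the separated molecules, in electronic energy at ωB97M-V/def2-TZVP//B3LYP-D3(BJ)/def2-SVP in the gas phase. The two sides of the step are separated by a reaction energy of 1.1 kcal/mol between the separate, relaxed molecules of the two sides, in electronic energy at ωB97M-V/def2-TZVP//B3LYP-D3(BJ)/def2-SVP in the gas phase. How does that barrier stand against the starting level? Set against B3LYP-D3(BJ)/def2-SVP, ωB97M-V/def2-TZVP//B3LYP-D3(BJ)/def2-SVP raises the barrier, counted from the separated molecules, by 9.9 kcal/mol; both barriers are in electronic energy in the gas phase.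

One further single point on those structures remains. The saddle point now comes with a barrier of 27.9 kcal/mol above the separated molecules, in electronic energy at ωB97X-D/def2-TZVP//B3LYP-D3(BJ)/def2-SVP in the gas phase. For the two sides of the step, the value is a reaction energy of 1.4 kcal/mol between the separate, relaxed molecules of the two sides, in electronic energy at ωB97X-D/def2-TZVP//B3LYP-D3(BJ)/def2-SVP in the gas phase. And the shift for this barrier? Set against B3LYP-D3(BJ)/def2-SVP, ωB97X-D/def2-TZVP//B3LYP-D3(BJ)/def2-SVP raises the barrier, counted from the separated molecules, by 9.1 kcal/mol; both barriers are in electronic energy in the gas phase.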